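Let us put the step on the board and read it: `Fc1ccc([N:2]=[N+:9]=[N-:5])cc1.C/[CH:8]=[CH:7]/CC#N>>C[C@@H:8]1[N:2](c2ccc(F)cc2)[N:9]=[N:5][C@H:7]1CC#N`. On the azide, N2 carries the fluorophenyl ring, N9 stands in the middle and N5 is the free end. On the alkene, C8 bears a methyl group and C7 bears a cyanomethyl group. Two bonds form, N2-C8 and N5-C7, and a five-membered ring closes through N9. In that ring C8-C7 drops to a single bond, and N2-N9 drops to a single bond. The step drawn here, read from left to right, is a 1,3-dipolar cycloaddition of an azide to an alkene.

We optimise the saddle point and the minima on both sides at B3LYP-D3(BJ)/def2-SVP, and every other level we use is a single point on those geometries. How high is the barrier at the level of the geometry? What does each other level give for this same saddle point? And how far does each of those numbers lie from the first?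

For the energies that come, the level is B3LYP-D3(BJ)/def2-SVP in the gas phase, the energies are given in electronic energy and a barrier is counted from the separated molecules, unless something else is named. We begin with the level of the geometry itself, where the calculation gives a barrier that comes to 13.0 kcal/mol above the separated molecules, in electronic energy at B3LYP-D3(BJ)/def2-SVP in the gas phase. The next level on our list has a barrier that comes to 20.0 kcal/mol above the separated molecules, in electronic energy at B3LYP/6-31G(d)//B3LYP-D3(BJ)/def2-SVP in the gas phase. Its neighbour on the same basis set has a barrier that comes to 11.4 kcal/mol above the separated molecules, in electronic energy at B3LYP-D3(BJ)/6-31G(d)//B3LYP-D3(BJ)/def2-SVP in the gas phase. Now we take a new pair of levels, and the first of them brings a barrier that comes to 18.2 kcal/mol above the separated molecules, in electronic energy at ωB97X-D/6-311+G(d,p)//B3LYP-D3(BJ)/def2-SVP in the gas phase. The second of the pair brings a barrier that comes to 21.4 kcal/mol above the separated molecules, in electronic energy at ωB97X-D/def2-TZVP//B3LYP-D3(BJ)/def2-SVP in the gas phase. Keeping that basis set, the last level on our list gives a barrier that comes to 19.5 kcal/mol above the separated molecules, in electronic energy at ωB97M-V/def2-TZVP//B3LYP-D3(BJ)/def2-SVP in the gas phase.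

Now the two ends of the step, in the same order of levels. We start from a -28.8 kcal/mol reaction energy between the separate, relaxed molecules of the two sides, in electronic energy at B3LYP-D3(BJ)/def2-SVP in the gas phase. Next on the board goes a -22.6 kcal/mol reaction energy between the separate, relaxed molecules of the two sides, in electronic energy at B3LYP/6-31G(d)//B3LYP-D3(BJ)/def2-SVP in the gas phase. Beside it we write a -30.7 kcal/mol reaction energy between the separate, relaxed molecules of the two sides, in electronic energy at B3LYP-D3(BJ)/6-31G(d)//B3LYP-D3(BJ)/def2-SVP in the gas phase. The new pair contributes a -33.0 kcal/mol reaction energy between the separate, relaxed molecules of the two sides, in electronic energy at ωB97X-D/6-311+G(d,p)//B3LYP-D3(BJ)/def2-SVP in the gas phase. Its second member contributes a -29.3 kcal/mol reaction energy between the separate, relaxed molecules of the two sides, in electronic energy at ωB97X-D/def2-TZVP//B3LYP-D3(BJ)/def2-SVP in the gas phase. The list closes with a -31.6 kcal/mol reaction energy between the separate, relaxed molecules of the two sides, in electronic energy at ωB97M-V/def2-TZVP//B3LYP-D3(BJ)/def2-SVP in the gas phase.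

Back to the barrier, and to each level set against the level of the geometry. First, going from B3LYP-D3(BJ)/def2-SVP to B3LYP/6-31G(d)//B3LYP-D3(BJ)/def2-SVP, in electronic energy in the gas phase, raises the barrier, counted from the separated molecules, by 7.0 kcal/mol. Next, going from B3LYP-D3(BJ)/def2-SVP to B3LYP-D3(BJ)/6-31G(d)//B3LYP-D3(BJ)/def2-SVP, in electronic energy in the gas phase, lowers the barrier, counted from the separated molecules, by 1.6 kcal/mol. For the new pair, going from B3LYP-D3(BJ)/def2-SVP to ωB97X-D/6-311+G(d,p)//B3LYP-D3(BJ)/def2-SVP, in electronic energy in the gas phase, raises the barrier, counted from the separated molecules, by 5.2 kcal/mol. Likewise, going from B3LYP-D3(BJ)/def2-SVP to ωB97X-D/def2-TZVP//B3LYP-D3(BJ)/def2-SVP, in electronic energy in the gas phase, raises the barrier, counted from the separated molecules, by 8.4 kcal/mol. And for the last entry, going from B3LYP-D3(BJ)/def2-SVP to ωB97M-V/def2-TZVP//B3LYP-D3(BJ)/def2-SVP, in electronic energy in the gas phase, raises the barrier, counted from the separated molecules, by 6.5 kcal/mol.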